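The acetyl member as drawn: `CC(=O)[C@@H:9]1[CH:1]=[CH:2][CH2:6][S@:8](=O)[O:7]1>>CC(=O)/[CH:9]=[CH:1]/[CH:2]=[CH2:6].O=[S:8]=[O:7]`. The 3-nitrophenyl member as drawn: `O=[N+]([O-])c1cccc([C@H:9]2[CH:1]=[CH:2][CH2:6][S@@:8](=O)[O:7]2)c1>>O=[N+]([O-])c1cccc(/[CH:9]=[CH:1]/[CH:2]=[CH2:6])c1.O=[S:8]=[O:7]`.

One class holds both reactions shown: taken from left to right as drawn, either one is a retro-hetero-Diels-Alder loss of sulfur dioxide from a sultine to a diene.

In both the acetyl member and the 3-nitrophenyl member the left-hand side is one molecule with a ring of six atoms, and the right-hand side is two molecules, an open-chain diene and sulfur dioxide. The ring runs C9, C1, C2, C6, S8, O7 and back to C9. C1 and C2 share the ring's carbon-carbon double bond, and S8 carries a second oxygen, doubly bonded, outside the ring. On the right-hand side, C9, C1, C2 and C6 make up the chain of the diene, and S8 with its two oxygens, O7 among them, is the sulfur dioxide. Two bonds are gone: C6-S8 breaks and C9-O7 breaks. C1-C9 rises to a double bond, C6-C2 rises to a double bond, and O7-S8 rises to a double bond, while C2-C1 drops to a single bond.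

One group differs between the members, and it stands directly on C9, an atom whose bonds change. On the right-hand side C9 is the diene carbon at the opposite end of the chain from C6. In the acetyl member, C9 is bonded to the carbonyl carbon of the acetyl group. In the 3-nitrophenyl member, C9 is bonded to a carbon of the benzene ring, and the nitro group stands two ring bonds from that carbon.

Gas phase and electronic energy are common to the four reaction energies; right-hand side less left-hand side, taken between the separate, relaxed molecules of the two sides: that is either member's reaction energy; lower means more negative or less positive, and a lower member is named only where the two differ by more than 1.0 kcal/mol; the four numbers rest on the structures optimised at B3LYP-D3(BJ)/def2-SVP.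

The acetyl member's reaction energy at B3LYP/def2-SVP amounts to 3.9 kcal/mol, the 3-nitrophenyl member's to 2.0 kcal/mol; the two differ by 1.9 kcal/mol, with the 3-nitrophenyl member the lower.

At B3LYP-D3(BJ)/def2-SVP the acetyl member shows a reaction energy of 12.4 kcal/mol, the 3-nitrophenyl member one of 10.4 kcal/mol; the difference comes to 2.0 kcal/mol, and the lower value belongs to the 3-nitrophenyl member.

The difference, the 3-nitrophenyl member's reaction energy less the acetyl member's, is what a formal exchange would cost or give: the 3-nitrophenyl member's reaction forwards together with the acetyl member's backwards.

The step from B3LYP/def2-SVP to B3LYP-D3(BJ)/def2-SVP changes the reaction energy of the acetyl member by +8.5 kcal/mol and that of the 3-nitrophenyl member by +8.4 kcal/mol; that takes the difference from -1.9 kcal/mol to -2.0 kcal/mol: a change of 0.1 kcal/mol.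

From 221 reactions of this class 240 pairs were formed and counted: one reaction energy shifts by 7.8 kcal/mol and a pair's difference by 0.2 kcal/mol (median sizes); in eight pairs out of ten the difference changes by 0.8 kcal/mol at most; 129 pairs can be ranked at B3LYP/def2-SVP, and at B3LYP-D3(BJ)/def2-SVP the ranking is unchanged in 121, reversed in none and lost, as too close, in 8; this pair was itself counted.

If a further pair from the class is to be judged, no correction is applied: the difference at B3LYP/def2-SVP is taken over at B3LYP-D3(BJ)/def2-SVP, and eight times out of ten that misses by 0.8 kcal/mol or less; in 121 of the 129 ranked pairs the lower member stays the same; single reaction energies are shifted at least twice as much, 7.8 kcal/mol against 0.2 kcal/mol in the median; whether either level is right in itself, these counts do not say.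

Held against that rule, this pair's difference changes by 0.1 kcal/mol, within the rule's 0.8 kcal/mol; and the 3-nitrophenyl member keeps the lower reaction energy from B3LYP/def2-SVP to B3LYP-D3(BJ)/def2-SVP.

How often such an estimate holds was counted on some computed cases of the class; for further cases it may hold less often.

The def2-SVP basis is too small for the bonds of oxidised sulfur. The reaction energies are better taken from ωB97M-V/def2-TZVP, which on the same geometries gives +6.5 kcal/mol for the acetyl member and +5.5 kcal/mol for the 3-nitrophenyl member. By those values the two reaction energies are too close to rank.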